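Note to self, the step as drawn: `C(Oc1c(N2CCCCC2)cc(c[c:7]1)/C=C1\OC(=O)c2c1cc(OC)c(OC)c2)[CH:8]=[CH2:1]>>c12c(cc(OC)c(c2)OC)/C(OC1=O)=C/c1cc(c2OC[CH:8][CH2:1][c:7]2c1)N1CCCCC1`. C7 carries the open valence on the benzene ring, and its neighbour bears the allyloxy oxygen. The piperidine ring stands on the next ring carbon beyond that oxygen. C1 is the methylene end of the allyl group, and C8 is its inner carbon, joined to the oxygen through one methylene. Reading across the arrow: C1-C7 forms, and C1-C8 turns into a single bond. The open valence sits on C8 in the product.

In kind, the step is a six-membered ring closure by an aryl radical onto an allyl group.

What should that cost? The forecaster reasoned that an aryl radical was very reactive and that its addition to a terminal alkene carbon should be easy. It thought that the tether would add a cost, because the link through oxygen had to bend to bring C1 to the radical orbital. It judged the piperidine and the lactone side too remote to matter much. The forecaster reasoned that trading a weak pi bond for a strong sigma bond should release much energy, so the transition state should be early, with a long forming bond. The tether should pull that bond somewhat tighter than in an addition with no tether.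

Now the geometry. The optimised transition state has C1-C7 of length 2.32 Å at the saddle point, with C1-C8 measuring 1.34 Å in the transition structure. The forecast of 2.35 Å for C1-C7 lay 0.03 Å too long. For scale, the alkene in the reactant has C1-C8 of length 1.32 Å at the path's start. The product structure has C1-C7 of length 1.51 Å at the product end of the path, alongside C1-C8 measuring 1.48 Å at the end of the path.

Next, the energies. The measure is gas-phase electronic energy, from the path's first minimum. A neural network potential named OrbMol v2 yielded the energies and coordinates. How high is the climb? The calculation gives a barrier of 7.6 kcal/mol. The blind forecast of 7.5 kcal/mol for the barrier ended up 0.1 kcal/mol too low. Where the step lands: a reaction energy of -37.4 kcal/mol, from the first minimum to the last. The barrier belongs to a single starting conformer. The potential was trained to match ωB97M-V with def2-TZVPD.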